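Notes to self on one step. The forecaster got the structures, the bonds that change, the level, the medium and the question, and that was all: no energy, no length, no orbital, no charge from the calculation. So start where it started, with the drawing.

The step as drawn: `C[C:8]#[N+:6][CH2-:4].COC(OC)/[CH:1]=[CH:9]/C>>COC(OC)[C@@H:1]1[CH2:4][N:6]=[C:8](C)[C@H:9]1C`.

As drawn, from left to right, this step is a 1,3-dipolar cycloaddition of a nitrile ylide to an alkene.

Partner A is `[CH2-:4][N+:6]#[C:8]C`, which bears C4, N6 and C8, and partner B is `C/[CH:9]=[CH:1]/C(OC)OC`, which bears C1 and C9.

Reading partner A along its chain, N6 sits in the middle, bound to C4 on one side and to C8 on the other. C4 is a methylene end with a formal negative charge, N6 has the formal positive charge, and C8 carries a methyl group. In partner B, C1 and C9 share the double bond; C1 carries the dimethyl acetal group and C9 a methyl group. Two bonds form, C8-C9 and C4-C1, and C9-C1 drops to a single bond. The product is a five-membered ring containing a carbon-nitrogen double bond.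

The forecaster reasoned that the ylide would be an electron-rich dipole with its high occupied orbital concentrated on C4, probably the wrong end, since in a simple nitrile ylide that orbital is usually largest on the nitrile carbon, here C8. From that premise it reasoned that the main donation should run from C4 into the alkene. The forecaster thought the two oxygens of the acetal group would make C1 the more electrophilic alkene carbon, which is probably mistaken, as their pull would if anything favour the far carbon, C9. On those premises, with C4 pushing into C1, the C4-C1 bond should be the shorter of the two at the transition state, and C8-C9 should stay the longer contact. For the barrier, the forecaster expected the lack of conjugating groups on the alkene to cost something. It argued that the reactivity of nitrile ylides and a strongly exothermic ring closure would pull the other way. Both forming bonds should still be long at the transition state, so it expected that point to come early on the path.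

Now the energies. Unless something else is named, barriers are counted from the complex of the two partners and given in electronic energy, in the gas phase, at ωB97M-V/def2-TZVP//B3LYP-D3(BJ)/def2-SVP. Across the whole step, the calculation lands on a -75.7 kcal/mol reaction energy in electronic energy between the minima at the two ends of the path at ωB97M-V/def2-TZVP//B3LYP-D3(BJ)/def2-SVP in the gas phase. For the climb, start with a barrier that comes to 3.2 kcal/mol in electronic energy above the separated molecules at B3LYP-D3(BJ)/def2-SVP in the gas phase. Next comes a barrier that comes to 11.3 kcal/mol in electronic energy above the complex of the two partners at ωB97M-V/def2-TZVP//B3LYP-D3(BJ)/def2-SVP in the gas phase. The blind forecast of 10.0 kcal/mol for the barrier in electronic energy above the complex of the two partners at ωB97M-V/def2-TZVP//B3LYP-D3(BJ)/def2-SVP in the gas phase proved 1.3 kcal/mol too low, which counts as a hit.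

What does reaching the saddle point cost each partner? The electronic distortion energy of partner B at B3LYP-D3(BJ)/def2-SVP in the gas phase, 6.8 kcal/mol, is smaller than that of partner A, 9.8 kcal/mol. Against that stands an electronic interaction energy of -13.5 kcal/mol between the two distorted partners at the transition state at B3LYP-D3(BJ)/def2-SVP in the gas phase. On the orbital side, the gap from the HOMO of partner A to the LUMO of partner B at B3LYP-D3(BJ)/def2-SVP, 5.5 eV, is smaller than the gap from the HOMO of partner B to the LUMO of partner A at B3LYP-D3(BJ)/def2-SVP, 6.8 eV.

Then the geometry, one forming bond at a time. The optimised structure has C8-C9 at 2.41 Å at the transition state. The forecast of 2.50 Å for C8-C9 proved 0.09 Å too long, which counts as a hit. The second forming bond stands at C4-C1 at 2.54 Å. The forecast of 2.25 Å for C4-C1 proved 0.29 Å too short. The guess that C4-C1 would be the shorter of the two forming bonds did not hold. For scale, the finished ring has C8-C9 at 1.53 Å at the product end of the path and C4-C1 at 1.55 Å.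

Before going on to electrons, a note on terms: by bond order is meant the Wiberg bond order in the IAO basis, by charge the IAO charge, at B3LYP-D3(BJ)/def2-SVP. The saddle point carries a C8-C9 bond order of 0.24 at the transition state and a C4-C1 bond order of 0.22. Among the bonds already present, the computed structure has a C9-C1 bond order of 1.66 and a C4-N6 bond order of 1.46.

Charge next. Partner A has given up 0.11 e of charge at the transition state, and partner B has taken up 0.11 e of charge at the transition state. At the atom level, C8 goes from a charge of -0.08 e on C8 at the reactant end of the path to a charge of 0.04 e on C8 at the transition state. For the methylene end, the pair is a charge of -0.29 e on C4 at the reactant end of the path and a charge of -0.25 e on C4 at the transition state.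

Last question: how far along the path is this point, and what does the path look like? The path has a single stage. Along the path C8-C9 and C4-C1 change together. C8-C9 has made 24% of its change in bond order at the transition state, and C4-C1 has made 22% of its change in bond order. C8-C9 and C4-C1 are about equally far along at the transition state. The two forming bonds have made 23% of their change in bond order on average at the transition state. The blind forecast that the transition state would be early holds: this is an early transition state.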